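`C[N:6]=[N+:7]=[N-:2].C[C:5]([N+](=O)[O-])=[CH2:8]>>C[N:6]1[N:7]=[N:2][C@:5](C)([N+](=O)[O-])[CH2:8]1`

`Fc1cccc([N:6]=[N+:7]=[N-:2])c1.C[C:5]([N+](=O)[O-])=[CH2:8]>>C[C@:5]1([N+](=O)[O-])[N:2]=[N:7][N:6](c2cccc(F)c2)[CH2:8]1`

One class holds both reactions shown: taken from left to right as drawn, either one is a 1,3-dipolar cycloaddition of an azide to an alkene.

Both reactions share one alkene, in which C5 bears a methyl group and a nitro group and is doubly bonded to the methylene carbon C8; both also share the azide chain N6, N7, N2, with N2 as its free end. On the left-hand side of the methyl member stand methyl azide and this alkene, as two separate molecules; on the left-hand side of the 3-fluorophenyl member stand 3-fluorophenyl azide and the same alkene. The right-hand side of each member is a single molecule with a five-membered ring, which runs N6, N7, N2, C5, C8 and back to N6. Two bonds form in both reactions: N6-C8 joins the substituted end of the chain to the methylene carbon, and N2-C5 joins the free end to the carbon bearing the nitro group. C8-C5 drops to a single bond, and N6-N7 drops to a single bond. The formal charges of the azide chain are absent from the ring. The one group changed is the group on N6: methyl in the methyl member, 3-fluorophenyl in the 3-fluorophenyl member. On each side it sits directly on N6, an atom whose bonds change: at the end of the chain on the left, on the ring nitrogen holding the new bond to C8 on the right. The fluorine of the 3-fluorophenyl group stands on its benzene ring, meta to the carbon bound to N6.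

A difference of 1.0 kcal/mol or less is too close to call; above that, the lower reaction energy is the more negative or less positive one; reactants and products keep the structures optimised at B3LYP-D3(BJ)/def2-SVP, at whichever level their energy is computed; either member's reaction energy is a difference between the separate, relaxed molecules of the two sides: right-hand side less left-hand side; the four reaction energies are electronic energies, computed for the gas phase.

Taken at B3LYP-D3(BJ)/def2-SVP, the reaction energy is -28.2 kcal/mol in the methyl member's case and -27.1 kcal/mol in the 3-fluorophenyl member's; the two differ by 1.1 kcal/mol, with the methyl member the lower.

The methyl member's reaction energy at ωB97M-V/def2-TZVP amounts to -30.8 kcal/mol, the 3-fluorophenyl member's to -29.7 kcal/mol; the methyl member's reaction energy is the lower of the two, by 1.1 kcal/mol.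

On paper, the 3-fluorophenyl member's reaction forwards and the methyl member's backwards add up to an exchange, whose energy is the 3-fluorophenyl member's reaction energy less the methyl member's.

Between B3LYP-D3(BJ)/def2-SVP and ωB97M-V/def2-TZVP the shifts in reaction energy are -2.6 kcal/mol for the methyl member, -2.6 kcal/mol for the 3-fluorophenyl member: the difference stays at +1.1 kcal/mol, the same to the tenth.

Within the class (490 counted pairs from 505 reactions), a pair's difference changes by a median of 0.4 kcal/mol, against 2.9 kcal/mol for a reaction energy alone, both as sizes; in eight pairs out of ten the change is 0.9 kcal/mol or less; a lower member is named at B3LYP-D3(BJ)/def2-SVP in 350 pairs; at ωB97M-V/def2-TZVP that member stays lower in 297, gives way in 3, and the call is too close in 50; this pair was itself counted.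

On a further pair from this class, the difference at B3LYP-D3(BJ)/def2-SVP is kept as the estimate at ωB97M-V/def2-TZVP, with 0.9 kcal/mol either way covering eight cases out of ten; of the 350 ranked pairs the ranking survives in 297; one reaction energy alone shifts by 2.9 kcal/mol in the median, at least double the 0.4 kcal/mol of a difference; what is measured is the change of level, not the error of either level.

In this pair the difference is the same to the tenth at both settings, within the rule's 0.9 kcal/mol; at B3LYP-D3(BJ)/def2-SVP as at ωB97M-V/def2-TZVP, the lower reaction energy belongs to the methyl member.

How often such an estimate holds was counted on some computed cases of the class; for further cases it may hold less often.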